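`CC(C)[C:6]#[N+:1][CH-:2][C:7](C1CC1)=[O:8]`

An isopropyl group sits on C6, and a cyclopropyl group sits on C7, the carbon that also carries O8 as a carbonyl oxygen. Between them stand N1 and C2: C6 is triple-bonded to N1, which bears the formal plus charge, and C2 bears the formal minus charge and one hydrogen. The step as drawn is `CC(C)[C:6]#[N+:1][CH-:2][C:7](C1CC1)=[O:8]>>CC(C)[c:6]1[n:1][cH:2][c:7](C2CC2)[o:8]1`.

As drawn, from left to right, this step is a ring closure of a C-acyl nitrile ylide to an oxazole.

Which bonds must change? C6-O8 forms. C7-O8 drops to a single bond, and C2-C7 rises to a double bond. C6-N1 is drawn triple on the left and double on the right. The ring of the product has five atoms, and neither formal charge remains in it.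

The saddle point and the minima on both sides were optimised at B3LYP-D3(BJ)/def2-SVP, and every other level is a single point on those structures. Two questions are open. How high is the barrier to this ring closure? How far does the number differ from level to level?

The level is B3LYP-D3(BJ)/def2-SVP in the gas phase, the energies are given in electronic energy and a barrier is counted from the reactant at its lowest located minimum, unless something else is named. The calculation places in front of the ring closure a 1.8 kcal/mol barrier at B3LYP-D3(BJ)/def2-SVP in the gas phase, in electronic energy, above the reactant at its lowest located minimum.

What do the other levels give for this saddle point? With the functional kept and another basis set in place, the reactant faces a 2.0 kcal/mol barrier at B3LYP-D3(BJ)/def2-TZVP//B3LYP-D3(BJ)/def2-SVP in the gas phase, in electronic energy, above the reactant at its lowest located minimum. A further basis set enters with a 2.2 kcal/mol barrier at B3LYP/6-31G(d)//B3LYP-D3(BJ)/def2-SVP in the gas phase, in electronic energy, above the reactant at its lowest located minimum. A second functional, on the basis set of the structures, brings a 1.5 kcal/mol barrier at ωB97X-D/def2-SVP//B3LYP-D3(BJ)/def2-SVP in the gas phase, in electronic energy, above the reactant at its lowest located minimum.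

Now the two ends of the path. The ring closure comes with a -36.8 kcal/mol reaction energy at B3LYP-D3(BJ)/def2-SVP in the gas phase, in electronic energy, between the reactant and the product, each at its lowest located minimum. The next basis set yields a -34.9 kcal/mol reaction energy at B3LYP-D3(BJ)/def2-TZVP//B3LYP-D3(BJ)/def2-SVP in the gas phase, in electronic energy, between the reactant and the product, each at its lowest located minimum. Then comes a -38.2 kcal/mol reaction energy at B3LYP/6-31G(d)//B3LYP-D3(BJ)/def2-SVP in the gas phase, in electronic energy, between the reactant and the product, each at its lowest located minimum. The second functional yields a -44.1 kcal/mol reaction energy at ωB97X-D/def2-SVP//B3LYP-D3(BJ)/def2-SVP in the gas phase, in electronic energy, between the reactant and the product, each at its lowest located minimum.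

How large is each shift of the barrier against the level of the structures? For the first change of basis set, from B3LYP-D3(BJ)/def2-SVP to B3LYP-D3(BJ)/def2-TZVP//B3LYP-D3(BJ)/def2-SVP the barrier, counted from the reactant at its lowest located minimum, moves by 0.2 kcal/mol: the two values count as about the same; both barriers are in electronic energy in the gas phase. For the next level in line, from B3LYP-D3(BJ)/def2-SVP to B3LYP/6-31G(d)//B3LYP-D3(BJ)/def2-SVP the barrier, counted from the reactant at its lowest located minimum, moves by 0.4 kcal/mol: the two values count as about the same; both barriers are in electronic energy in the gas phase. For the second functional, from B3LYP-D3(BJ)/def2-SVP to ωB97X-D/def2-SVP//B3LYP-D3(BJ)/def2-SVP the barrier, counted from the reactant at its lowest located minimum, moves by 0.3 kcal/mol: the two values count as about the same; both barriers are in electronic energy in the gas phase. Outside that comparison, for steps of this kind the more reliable ωB97M-V/def2-TZVP puts the reaction energy about 10 kcal/mol lower than B3LYP-D3(BJ)/def2-TZVP does, which would make it about -45 kcal/mol for this step.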